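Student: Which bonds are made and which are lost in `CCOC(=O)[C:6]#[N+:9][O-:4].CCO[C:7]#[CH:2]>>CCOC(=O)[c:6]1[n:9][o:4][cH:2][c:7]1OCC`?

Tutor: Two bonds have to be made, C6-C7 and O4-C2. The step drawn here, read from left to right, is a 1,3-dipolar cycloaddition of a nitrile oxide to an alkyne. On the left stand two separate molecules. The nitrile oxide is a linear chain of C6, N9 and O4, with a triple bond C6-N9, a formal positive charge on N9 and a formal negative charge on O4. Its carbon C6 carries an ethyl ester group. The alkyne has a triple bond C7-C2, with an ethoxy group on C7 and one hydrogen on C2. On the right stands one molecule, a neutral five-membered ring that runs C6, N9, O4, C2, C7 and closes through the new bond C6-C7. The drawing shows no sigma bond lost outright: what goes is the triple character of C6-N9 and of C7-C2, both of which are ring bonds on the product side. The ring oxygen O4 now has two neighbours, N9 and C2. The ester group stands on C6, next to the ring nitrogen N9, and the ethoxy group on C7, between C6 and C2.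

The two levels differ in how the energy is computed, not in the structures: the geometries are those of B3LYP-D3(BJ)/def2-SVP; a reaction energy is the difference between the separate, relaxed molecules of the two sides; all energies are electronic energies in the gas phase. This step's reaction energy reads -79.4 kcal/mol at B3LYP/def2-SVP and -84.5 kcal/mol at B3LYP-D3(BJ)/def2-SVP, a shift of -5.1 kcal/mol. In this class, with 373 steps counted, the median shift is -6.9 kcal/mol, with eight of ten between -8.4 kcal/mol and -5.3 kcal/mol; this step is among those counted and lies over that span. Given a further step of the class, the reaction energy at B3LYP-D3(BJ)/def2-SVP is estimated as the one at B3LYP/def2-SVP less 6.9 kcal/mol; 1.6 kcal/mol is the margin, that span's farthest reach from its median; such a margin covers the move from one level to the other and says nothing of the error left at the second. On this step: -79.4 kcal/mol less 6.9 kcal/mol gives -86.3 kcal/mol; the value computed at B3LYP-D3(BJ)/def2-SVP is -84.5 kcal/mol; the difference, 1.8 kcal/mol, is outside the margin; without the median shift the two values lie 5.1 kcal/mol apart.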